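The starting ring, `CO[C@@H:7]1[CH:4]=[CH:8][S:1]1`, carries its methoxy group on C7, and C7 is bonded directly to S1. C7 is also bonded to C4, C4 and C8 share the double bond of the ring, and C8 closes the four-membered ring back to S1. The carbon that bears the methoxy group therefore stands between the sulfur and the alkene. The reaction as drawn is `CO[C@@H:7]1[CH:4]=[CH:8][S:1]1>>CO/[CH:7]=[CH:4]/[CH:8]=[S:1]`. Comparing the two sides, S1-C7 breaks, S1-C8 rises to a double bond, C4-C7 rises to a double bond and C8-C4 drops to a single bond. The methoxy group stays on C7, which is now one end of the open chain `CO/C=C/C=S`, with sulfur at the other end.

The step drawn here, read from left to right, is a four-electron ring opening of a 2H-thiete.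

The saddle point and the minima on both sides were optimised at B3LYP-D3(BJ)/def2-SVP, and each further level discussed here is a single point on those geometries. How high is the barrier of this step, and how far does that number differ from one level to the next? How far does the reaction energy differ across the same levels? What follows is electronic energy at B3LYP-D3(BJ)/def2-SVP in the gas phase wherever nothing else is named, with each barrier counted from the reactant at its lowest located minimum.

Three single points are taken in turn, and the shift that each brings to the barrier comes before the barriers themselves. For the first single point, in electronic energy in the gas phase, the change from B3LYP-D3(BJ)/def2-SVP to M06-2X/6-311+G(d,p)//B3LYP-D3(BJ)/def2-SVP raises the barrier, counted from the reactant at its lowest located minimum, by 4.5 kcal/mol. For the second single point, in electronic energy in the gas phase, the change from B3LYP-D3(BJ)/def2-SVP to M06-2X/6-31G(d)//B3LYP-D3(BJ)/def2-SVP raises the barrier, counted from the reactant at its lowest located minimum, by 4.4 kcal/mol. For the third single point, in electronic energy in the gas phase, the change from B3LYP-D3(BJ)/def2-SVP to PBE0-D3(BJ)/def2-TZVP//B3LYP-D3(BJ)/def2-SVP raises the barrier, counted from the reactant at its lowest located minimum, by 3.4 kcal/mol.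

Now for the barriers, beginning from the optimisation. The saddle point there stands at a barrier of 8.4 kcal/mol in electronic energy above the reactant at its lowest located minimum at B3LYP-D3(BJ)/def2-SVP in the gas phase. The first single point returns a barrier of 12.9 kcal/mol in electronic energy above the reactant at its lowest located minimum at M06-2X/6-311+G(d,p)//B3LYP-D3(BJ)/def2-SVP in the gas phase. The second yields a barrier of 12.8 kcal/mol in electronic energy above the reactant at its lowest located minimum at M06-2X/6-31G(d)//B3LYP-D3(BJ)/def2-SVP in the gas phase. For the third, the calculation has a barrier of 11.8 kcal/mol in electronic energy above the reactant at its lowest located minimum at PBE0-D3(BJ)/def2-TZVP//B3LYP-D3(BJ)/def2-SVP in the gas phase.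

The other end of the step remains: where does the open chain lie relative to the ring? The optimisation returns a -16.3 kcal/mol reaction energy in electronic energy between the separate, relaxed molecules of the two sides at B3LYP-D3(BJ)/def2-SVP in the gas phase. The first single point yields a -12.5 kcal/mol reaction energy in electronic energy between the separate, relaxed molecules of the two sides at M06-2X/6-311+G(d,p)//B3LYP-D3(BJ)/def2-SVP in the gas phase. The second has a -13.2 kcal/mol reaction energy in electronic energy between the separate, relaxed molecules of the two sides at M06-2X/6-31G(d)//B3LYP-D3(BJ)/def2-SVP in the gas phase. The third comes to a -11.1 kcal/mol reaction energy in electronic energy between the separate, relaxed molecules of the two sides at PBE0-D3(BJ)/def2-TZVP//B3LYP-D3(BJ)/def2-SVP in the gas phase.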